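`F[C:2]F.COC(=O)C[C:6](C)=[CH2:3]`

Two fluorine atoms sit on C2 of the carbene `F[C:2]F`, and nothing else is bonded to that carbon. In the alkene `COC(=O)C[C:6](C)=[CH2:3]`, the double bond joins C3, a methylene end with two hydrogens, to C6, which carries a methyl group and a methylene linked to the methyl ester group. The product side is `COC(=O)C[C@:6]1(C)[C:2](F)(F)[CH2:3]1`.

The step drawn here, read from left to right, is an addition of a singlet carbene to an alkene (cyclopropanation).

What is each molecule? The left side holds two: difluorocarbene, and a methyl ester whose carbon chain ends in the alkene. The right side holds one, a methyl ester that now contains a cyclopropane ring.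

Which bonds are new, and which are gone? C2-C3 forms and C2-C6 forms, and the carbene carbon is then joined to both alkene carbons. No bond breaks.

What becomes of the alkene bond? The double bond C3-C6 drops to a single bond and remains in the product as a ring bond.

What does the drawing give C6 on the product side? It has four different groups around it, and it is drawn as a stereocentre with one configuration.

All energies are electronic energies in the gas phase; one set of geometries, optimised at B3LYP-D3(BJ)/def2-SVP, serves both levels; each reaction energy is taken between the separate, relaxed molecules of the two sides.

This step's reaction energy reads -54.9 kcal/mol at M06-2X/def2-TZVP and -51.3 kcal/mol at ωB97M-V/def2-TZVP: the reaction energy shifts by +3.6 kcal/mol.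

Among the 153 steps counted for this class, the same change of level shifts the reaction energy by +2.9 kcal/mol in the median, by +2.3 kcal/mol to +3.4 kcal/mol in eight of ten; this step is among those counted and lies over that span.

For a further step in this class, the class's rule gives that step's reaction energy at ωB97M-V/def2-TZVP as the one at M06-2X/def2-TZVP plus 2.9 kcal/mol, with a margin of 0.6 kcal/mol (how far that span reaches from its median); that margin is on the change of level alone.

This step by the rule: -54.9 kcal/mol plus 2.9 kcal/mol comes to -52.0 kcal/mol, where ωB97M-V/def2-TZVP gives -51.3 kcal/mol; the difference, 0.7 kcal/mol, is outside the margin; taken over unchanged, the value at M06-2X/def2-TZVP would lie 3.6 kcal/mol from the one at ωB97M-V/def2-TZVP.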